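In `C[C@H:9]1[C:8](=O)[N:3](O)[CH2:1]1>>C[CH:9]=[C:8]=O.O[N:3]=[CH2:1]`, which of the bonds C9-C1, N3-C8, C9-C8 and C1-N3 have to be broken, and which have to become double bonds? A carbon-carbon bond breaks, a carbon-nitrogen bond breaks, a carbon-carbon single bond becomes a double bond and a carbon-nitrogen single bond becomes a double bond: this pattern the step shares with the other members of its class, steps that start from one molecule, all from two public data sets, all recomputed at one level. For the class it counts which bonds change and which of them share an atom, nothing else in the molecule; no member has more than 9 non-hydrogen atoms.

The reactant `C[C@@H:9]1[CH2:1][N:3](O)[C:8]1=O` is a four-membered lactam, and its ring runs C8, N3, C1, C9 and closes back to C8. C8 is the carbonyl carbon: it carries a doubly bonded oxygen, is joined to N3 and C9, and has no hydrogen. N3 is the lactam nitrogen and bears a hydroxy group. C1 is a methylene carbon between N3 and C9. C9 is a stereocentre with a methyl group and one hydrogen.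

C9-C1 breaks and N3-C8 breaks. These two bonds share no atom, and each of the four ring atoms is an end of one of them, so the ring opens into two molecules. The other two ring bonds, C9-C8 and C1-N3, each rise to a double bond. In methylketene, `C[CH:9]=[C:8]=O`, the new double bond C9-C8 gives C8 two double bonds, and the stereocentre at C9 is gone. In the oxime of formaldehyde, `[CH2:1]=[N:3]O`, the new double bond C1-N3 makes C1 a methylene end. At the saddle point the reacting atoms C9, C8, N3 and C1 form a ring of four atoms.

The two barriers told here count from the minimum at the reactant end of the path; in this class one molecule passes through the saddle point; all at B3LYP-D3(BJ)/def2-SVP, geometries and harmonic frequencies too, as an ideal gas at 298.15 K and 1 atm. To reach a free energy of activation the electronic barrier is corrected for zero-point energy, for thermal enthalpy and, through minus the temperature times its change, for entropy. The electronic barrier of this step, 63.2 kcal/mol, becomes 60.2 kcal/mol in free energy: the correction amounts to -3.0 kcal/mol. 77 steps of the class are counted: their median correction is -3.5 kcal/mol, and four of five run from -4.7 kcal/mol to -2.2 kcal/mol; this step's correction lies inside that range. Taking 3.5 kcal/mol off the electronic barrier of each of these steps gave the one in free energy to within 1.3 kcal/mol in at least four cases in five: the margin to keep. Checked on this step itself: 59.7 kcal/mol from the rule, 60.2 kcal/mol from the calculation, a distance of 0.5 kcal/mol, inside the margin.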